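`C[C:9]#[N+:6][CH2-:8].CC(C)(C)[C:2]#[CH:3]`

Two bonds have to be made, C9-C2 and C8-C3, in `C[C:9]#[N+:6][CH2-:8].CC(C)(C)[C:2]#[CH:3]>>CC(C)(C)[C:2]1=[CH:3][CH2:8][N:6]=[C:9]1C`. Nothing has to break outright: C2-C3 and N6-C9 are each drawn as a triple bond on the left and as a double bond in the ring on the right. The step drawn here, read from left to right, is a 1,3-dipolar cycloaddition of a nitrile ylide to an alkyne. In the ylide, C9 carries the methyl group and C8 is the methylene end, both joined to N6. In the alkyne, C2 carries the tert-butyl group and C3 its hydrogen. The product is a five-membered ring with one nitrogen in it.

All of that comes off the drawing. The energy does not. How high is the barrier? What does the reaction energy come to? And how far do those two numbers differ from one level of theory to the next?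

The saddle point and the minima on both sides were optimised at B3LYP-D3(BJ)/def2-SVP in the gas phase, and each other level below is a single point on those structures. The level is B3LYP-D3(BJ)/def2-SVP in the gas phase, the energies are given in electronic energy and a barrier is counted from the separated molecules, unless something else is named. For the starting level, the climb comes out as a 6.3 kcal/mol barrier above the separated molecules, in electronic energy at B3LYP-D3(BJ)/def2-SVP in the gas phase. Across the whole step the calculation has a reaction energy that comes to -91.0 kcal/mol between the separate, relaxed molecules of the two sides, in electronic energy at B3LYP-D3(BJ)/def2-SVP in the gas phase.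

Next I take the plain form of that functional on the same basis set. This choice returns a 13.3 kcal/mol barrier above the separated molecules, in electronic energy at B3LYP/def2-SVP//B3LYP-D3(BJ)/def2-SVP in the gas phase. Over the whole step it has a reaction energy that comes to -82.7 kcal/mol between the separate, relaxed molecules of the two sides, in electronic energy at B3LYP/def2-SVP//B3LYP-D3(BJ)/def2-SVP in the gas phase. Going from B3LYP-D3(BJ)/def2-SVP to B3LYP/def2-SVP//B3LYP-D3(BJ)/def2-SVP, in electronic energy in the gas phase, raises the barrier, counted from the separated molecules, by 7.0 kcal/mol.

The other basis set comes next, plain form first. Here I find an 11.4 kcal/mol barrier above the separated molecules, in electronic energy at B3LYP/6-31G(d)//B3LYP-D3(BJ)/def2-SVP in the gas phase. Beside it stands a reaction energy that comes to -86.7 kcal/mol between the separate, relaxed molecules of the two sides, in electronic energy at B3LYP/6-31G(d)//B3LYP-D3(BJ)/def2-SVP in the gas phase. Going from B3LYP-D3(BJ)/def2-SVP to B3LYP/6-31G(d)//B3LYP-D3(BJ)/def2-SVP, in electronic energy in the gas phase, raises the barrier, counted from the separated molecules, by 5.1 kcal/mol.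

The form with the correction, on that basis set, is next. The step now shows a 4.5 kcal/mol barrier above the separated molecules, in electronic energy at B3LYP-D3(BJ)/6-31G(d)//B3LYP-D3(BJ)/def2-SVP in the gas phase. Its two ends give a reaction energy that comes to -95.0 kcal/mol between the separate, relaxed molecules of the two sides, in electronic energy at B3LYP-D3(BJ)/6-31G(d)//B3LYP-D3(BJ)/def2-SVP in the gas phase. Going from B3LYP-D3(BJ)/def2-SVP to B3LYP-D3(BJ)/6-31G(d)//B3LYP-D3(BJ)/def2-SVP, in electronic energy in the gas phase, lowers the barrier, counted from the separated molecules, by 1.8 kcal/mol.

Two other levels remain, taken one at a time. The first keeps the starting basis set and brings an 8.2 kcal/mol barrier above the separated molecules, in electronic energy at ωB97X-D/def2-SVP//B3LYP-D3(BJ)/def2-SVP in the gas phase. Alongside comes a reaction energy that comes to -99.3 kcal/mol between the separate, relaxed molecules of the two sides, in electronic energy at ωB97X-D/def2-SVP//B3LYP-D3(BJ)/def2-SVP in the gas phase. Going from B3LYP-D3(BJ)/def2-SVP to ωB97X-D/def2-SVP//B3LYP-D3(BJ)/def2-SVP, in electronic energy in the gas phase, raises the barrier, counted from the separated molecules, by 1.9 kcal/mol.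

The last changes functional and basis set alike. These structures now yield a 9.0 kcal/mol barrier above the separated molecules, in electronic energy at M06-2X/def2-TZVP//B3LYP-D3(BJ)/def2-SVP in the gas phase. With it goes a reaction energy that comes to -89.5 kcal/mol between the separate, relaxed molecules of the two sides, in electronic energy at M06-2X/def2-TZVP//B3LYP-D3(BJ)/def2-SVP in the gas phase. Going from B3LYP-D3(BJ)/def2-SVP to M06-2X/def2-TZVP//B3LYP-D3(BJ)/def2-SVP, in electronic energy in the gas phase, raises the barrier, counted from the separated molecules, by 2.7 kcal/mol.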